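`O=[N+]([O-])c1cccc([C:4]2=[C:9](Cl)[CH2:5][O:7][C:1](=O)[CH2:6]2)c1`

Two bonds have to break: C6-C1 and C5-O7. No bond forms between atoms that start apart; the rest is a change of bond order around the ring. C6-C4 rises to a double bond, C9-C5 rises to a double bond, O7-C1 rises to a double bond, and C4-C9 drops to a single bond.

Now the molecule, for when I come back to this. The reactant is `O=[N+]([O-])c1cccc([C:4]2=[C:9](Cl)[CH2:5][O:7][C:1](=O)[CH2:6]2)c1`. Going round the ring: C4, C9, C5, O7, C1, C6, then back to C4. That makes a six-membered ring of five carbons and one oxygen, a cyclic ester. C1 is the carbonyl carbon: it carries the oxygen outside the ring and sits between the ring oxygen O7 and the methylene carbon C6. C5 is the second methylene carbon, between O7 and C9. The one double bond of the ring as drawn lies between C4 and C9. C9 carries a chlorine atom. C4 carries a phenyl ring, and that ring has a nitro group meta to the point of attachment. C5 and C6 have two hydrogens each and no other substituent.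

One reactant gives two products. The first is carbon dioxide, `O=[C:1]=[O:7]`, built from C1, O7 and the carbonyl oxygen that C1 already carries. The four remaining ring carbons, in the order C6, C4, C9, C5, make up the open chain of the diene `O=[N+]([O-])c1cccc([C:4](=[CH2:6])[C:9](Cl)=[CH2:5])c1`, with a methylene end at each terminus. The aryl group stays on C4, now an inner carbon of the chain next to the C6 methylene end. The chlorine stays on C9, an inner carbon next to the C5 methylene end. No hydrogen moves, and no bond of the phenyl ring or the nitro group changes.

38 reactions that we have computed ourselves make up a card of this reaction's class: each, as drawn, a retro-hetero-Diels-Alder loss of carbon dioxide from a 3,6-dihydro-2-pyranone to a diene, each with a path that joins its two ends; all of them start from a 3,6-dihydro-2-pyranone with groups at positions 4 and 5, and have an aryl or hetaryl group as their varied group; the same holds of this reaction, which is not one of them. At ωB97M-V/def2-TZVP//B3LYP-D3(BJ)/def2-SVP in the gas phase, all energies are electronic; a barrier counts from the minimum at the reactant end of the path. On the card the middle eight tenths of the barriers run from 43.0 kcal/mol to 48.5 kcal/mol, around a median of 44.5 kcal/mol: that median is the estimate for this reaction. Tried on its own members, each left out in turn, the median of the others misses the calculated barrier by 1.7 kcal/mol on the mean; 71% of these estimates lie within two kcal/mol. Computed for this reaction itself, the barrier is 45.7 kcal/mol. Against the card's middle eight tenths this barrier lies inside the span. The estimate came out 1.2 kcal/mol too low, a miss about as large as the card's mean error of 1.7 kcal/mol. At the saddle point, C6-C1 measures 1.70 Å to 1.78 Å in eight of ten of the card's reactions; the estimate, their median, is 1.75 Å, the calculated length 1.74 Å, 0.01 Å apart; C5-O7 measures 2.17 Å to 2.25 Å in eight of ten of the card's reactions; the estimate, their median, is 2.22 Å, the calculated length 2.22 Å, 0.00 Å apart. The saddle point is central, judged by how far the bond changes have come.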